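Shown `C[CH:3]=[N+:5]=[N-:1].Fc1c(F)c(F)c(C[C:8]#[CH:9])c(F)c1F>>C[C@@H:3]1[N:5]=[N:1][C:8](Cc2c(F)c(F)c(F)c(F)c2F)=[CH:9]1`, the forecaster thought that the diazo carbon would be the nucleophilic end of the dipole and would seek the open, less substituted end of the triple bond.

As drawn, from left to right, this step is a 1,3-dipolar cycloaddition of a diazo compound to an alkyne.

Partner A is `C[CH:3]=[N+:5]=[N-:1]`, which bears N1, C3 and N5, and partner B is `[CH:9]#[C:8]Cc1c(F)c(F)c(F)c(F)c1F`, which bears C8 and C9. On paper the diazo group is a chain of C3, N5 and N1, with a formal plus charge on N5 and a formal minus charge on N1. Carbon C3 carries a methyl group and one hydrogen. In the alkyne, C9 is the open end with its one hydrogen, while C8 carries a methylene linked to a benzene ring with five fluorines. Two bonds form, C3-C9 and N1-C8, and the product holds one ring of five atoms: C3, N5, N1, C8 and C9. C3-N5 drops to a single bond, and the triple bond between the two alkyne carbons ends up as a double bond in the ring.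

The forecaster reasoned that the group on C8 would withdraw only weakly through its methylene. The forecaster judged the alkyne to be close to an unactivated one. The methyl group on C3 was thought to be mildly donating. The forecaster argued that the enthalpy climb should be gentle and that the penalty for bringing two molecules together would weigh on the free energy. The two ends of the dipole were expected to be electronically mismatched, with the new bonds growing unevenly. C3-C9 should therefore be the shorter of the pair at the saddle point, and N1-C8 should be the longer. The forecaster expected a strongly exergonic step, since two pi bonds would be traded for two sigma bonds. That should place the transition state on the early side, with both forming bonds still long.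

Now to the calculation, and to the two forming bonds at the saddle point. The optimised structure has C3-C9 measuring 2.24 Å at the transition state. The forecast of 2.22 Å for C3-C9 proved 0.02 Å too short, which counts as a hit. The other new bond appears as N1-C8 measuring 2.39 Å. The forecast of 2.42 Å for N1-C8 proved 0.03 Å too long, which counts as a hit. For scale, the finished ring has C3-C9 measuring 1.49 Å at the product end of the path, with N1-C8 measuring 1.44 Å.

Lengths give one view of the saddle point, and electron counts give another. By bond order is meant the Wiberg bond order in the IAO basis, by charge the IAO charge, at B3LYP-D3(BJ)/def2-SVP. The two new links carry a bond order of 0.30 for C3-C9 at the transition state and a bond order of 0.22 for N1-C8. The bonds of the starting molecules stand at a bond order of 1.32 for C3-N5, a bond order of 2.59 for C9-C8 and a bond order of 2.29 for N5-N1. As for the distance covered, C3-C9 has covered 29% of the way to its product bond order, and N1-C8 has covered 20% of the way to its product bond order. The two forming bonds have made 24% of their change in bond order on average. The blind forecast that the transition state would be early holds: this is an early transition state.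

Next, the flow of electrons between the two molecules. On the orbital side, the gap from the HOMO of partner A to the LUMO of partner B at B3LYP-D3(BJ)/def2-SVP, 4.6 eV, is smaller than the gap from the HOMO of partner B to the LUMO of partner A at B3LYP-D3(BJ)/def2-SVP, 6.1 eV. In the computed structure, partner A has given up 0.12 e of charge at the transition state, and partner B has taken up 0.12 e of charge at the transition state.

What remains is the energy of the step. For all that comes next, the setting, unless another is named: free energy (low modes after Grimme, 1 M), PBE0-D3(BJ)/def2-TZVP//B3LYP-D3(BJ)/def2-SVP, the gas phase, with a barrier measured from the separated molecules. The path has a single stage. Bending partner A into its saddle-point shape costs an electronic distortion energy of partner A of 14.7 kcal/mol at B3LYP-D3(BJ)/def2-SVP in the gas phase. Partner B needs an electronic distortion energy of partner B of 8.0 kcal/mol at B3LYP-D3(BJ)/def2-SVP in the gas phase. Against those costs stands an electronic interaction energy of -13.0 kcal/mol between the two distorted partners at the transition state at B3LYP-D3(BJ)/def2-SVP in the gas phase. Across the whole step the calculation has a reaction energy of -46.3 kcal/mol between the separate, relaxed molecules of the two sides, in free energy (low modes after Grimme, 1 M) at PBE0-D3(BJ)/def2-TZVP//B3LYP-D3(BJ)/def2-SVP in the gas phase. The height of the pass comes in two forms, and the one on the electronic surface is a barrier of 9.6 kcal/mol above the separated molecules, in electronic energy at B3LYP-D3(BJ)/def2-SVP in the gas phase. The second form is a barrier of 22.6 kcal/mol above the separated molecules, in free energy (low modes after Grimme, 1 M) at PBE0-D3(BJ)/def2-TZVP//B3LYP-D3(BJ)/def2-SVP in the gas phase. The blind forecast of 23.5 kcal/mol for the barrier in free energy (low modes after Grimme, 1 M) above the separated molecules at PBE0-D3(BJ)/def2-TZVP//B3LYP-D3(BJ)/def2-SVP in the gas phase proved 0.9 kcal/mol too high, which counts as a hit.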